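`FC(F)(F)c1ccc(/[CH:4]=[CH:3]/[CH2:5][SiH3:1])cc1>>FC(F)(F)c1ccc([C@@H:4]([CH:3]=[CH2:5])[SiH3:1])cc1`

`CC(=O)/[CH:4]=[CH:3]/[CH2:5][SiH3:1]>>CC(=O)[C@H:4]([CH:3]=[CH2:5])[SiH3:1]`

Each of the two reactions drawn here, read from left to right, is a 1,3-silyl shift of an allylsilane.

A single change separates the two structures: the group on C4. In the 4-(trifluoromethyl)phenyl member, C4 bears a benzene ring that carries a trifluoromethyl group para to C4. In the acetyl member, C4 bears the carbonyl carbon of an acetyl group. The rest of the reactant is the same in both: a silyl group, Si1 with three hydrogens, is bonded to the methylene carbon C5; C5 is bonded to C3; and C3 is joined to C4 by a trans double bond. In both reactions, Si1-C4 forms and Si1-C5 breaks. C3-C4 drops to a single bond, and C5-C3 rises to a double bond. The varied group is therefore bonded directly to a reacting atom, C4, which receives the silyl group, and none of that group's own bonds forms or breaks. Each product has a terminal vinyl unit, in which C3 is doubly bonded to the methylene end C5. C3 is attached to C4, a stereocentre as drawn, which bears Si1, one hydrogen and the varied group.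

Both levels use one set of geometries, optimised at B3LYP-D3(BJ)/def2-SVP; at 1.0 kcal/mol or less a gap counts as too close to call; every barrier below is an electronic energy in the gas phase; a barrier means, for both members, the height above the reactant at its lowest located minimum.

At B3LYP-D3(BJ)/def2-SVP the calculation gives 47.5 kcal/mol for the 4-(trifluoromethyl)phenyl member and 43.0 kcal/mol for the acetyl member: the two lie 4.5 kcal/mol apart, and the acetyl member has the lower barrier.

At ωB97M-V/def2-TZVP the barrier is 46.8 kcal/mol for the 4-(trifluoromethyl)phenyl member and 41.8 kcal/mol for the acetyl member; between the two lies a gap of 5.0 kcal/mol, the acetyl member being the lower.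

Going from B3LYP-D3(BJ)/def2-SVP to ωB97M-V/def2-TZVP, the barrier of the 4-(trifluoromethyl)phenyl member moves by -0.7 kcal/mol, that of the acetyl member by -1.2 kcal/mol; the gap between the two, counted as the acetyl member's barrier less the 4-(trifluoromethyl)phenyl member's, changes from -4.5 kcal/mol to -5.0 kcal/mol, by 0.5 kcal/mol.

With 245 pairs of 186 reactions of this class counted, a barrier's move has a median size of 0.8 kcal/mol, a gap's move one of 0.5 kcal/mol, and eight of ten gaps move by no more than 1.5 kcal/mol; the order that is called at B3LYP-D3(BJ)/def2-SVP, in 158 pairs, stands at ωB97M-V/def2-TZVP in 135, is turned round in none and is too close to call in 23; this pair is one of those counted.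

For a further pair of this class, the gap at ωB97M-V/def2-TZVP is estimated as the gap at B3LYP-D3(BJ)/def2-SVP, plus or minus 1.5 kcal/mol in eight cases of ten; the barriers themselves move somewhat further: 0.8 kcal/mol in the median against 0.5 kcal/mol, less than twice as far; how true either level is lies outside these numbers.

With 0.5 kcal/mol, the move of this pair's gap lies within the allowance of 1.5 kcal/mol; the order of the two holds, with the acetyl member the lower at B3LYP-D3(BJ)/def2-SVP as at ωB97M-V/def2-TZVP.

How often such an estimate holds was counted on some computed cases of the class; for further cases it may hold less often.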